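`CC(C)(c1cccc(Cl)c1)[CH:4]=[O+:9][BH3-:6]`

At the first sight of the structures, the forecaster thought of a borane held on the oxygen O9. The step as drawn is `CC(C)(c1cccc(Cl)c1)[CH:4]=[O+:9][BH3-:6]>>CC(C)(c1cccc(Cl)c1)[CH2:4][O:9][BH2:6]`. As drawn, from left to right, this step is a hydride shift from boron to carbon in the Lewis adduct of a borane and a carbonyl compound.

What has to change can be read from the drawing. On the left, O9 carries a formal positive charge and B6 a formal negative one. C4 holds one hydrogen and is double-bonded to O9, while B6 holds three hydrogens, H6 among them. On the right both formal charges are gone, C4 holds two hydrogens and B6 holds two. So the new bond H6-C4 forms, B6-H6 breaks, and C4-O9 drops to a single bond. Next to C4 stands a quaternary carbon with two methyl groups and a chlorinated aryl ring.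

What should set the height of the barrier? The forecaster reasoned that the groups next to C4 would do little to that carbon electronically. It reasoned that the chlorine on the remote ring should be a spectator. It expected the height to come mostly from the cost of stretching a strong boron-hydrogen bond. The forecaster argued that an already coordinated carbonyl should keep that cost in check. It guessed a figure for the barrier on those lines.

What should the transition state look like? The forecaster reasoned that the step should be strongly exothermic. It reasoned that hydride passing from a strong donor to an electrophilic carbon should give an early transition state. It expected B6-H6 to be only moderately stretched, and it expected H6-C4 to be still long. It guessed a length for each of the two bonds.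

How high is the climb in the calculation? Energies are given in enthalpy at M06-2X/def2-TZVP//B3LYP-D3(BJ)/def2-SVP in the gas phase, unless something else is named, and a barrier is counted from the minimum at the reactant end of the path. For the passage of H6 from B6 to C4, the calculation gives a 12.1 kcal/mol barrier in enthalpy above the minimum at the reactant end of the path at M06-2X/def2-TZVP//B3LYP-D3(BJ)/def2-SVP in the gas phase. The blind forecast of 13.0 kcal/mol for the barrier in enthalpy above the minimum at the reactant end of the path at M06-2X/def2-TZVP//B3LYP-D3(BJ)/def2-SVP in the gas phase came out 0.9 kcal/mol too high, which counts as a hit.

And the step as a whole? It comes with a reaction energy in enthalpy between the minima at the two ends of the path at M06-2X/def2-TZVP//B3LYP-D3(BJ)/def2-SVP in the gas phase that comes to -37.1 kcal/mol.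

How long is the new bond at the saddle point? The optimised structure has H6-C4 at 2.08 Å at the transition state, set beside H6-C4 at 1.10 Å at the product end of the path. The blind forecast of 1.45 Å for H6-C4 at the transition state came out 0.63 Å too short.

And the bond to boron that has to break? Along the path the calculation has B6-H6 at 1.22 Å at the reactant end of the path and B6-H6 at 1.24 Å at the transition state. The forecast of 1.35 Å for B6-H6 came out 0.11 Å too long.

What charges do the atoms of the shift carry? By bond order is meant the Wiberg bond order in the IAO basis, by charge the IAO charge, at B3LYP-D3(BJ)/def2-SVP. The pair for boron is -0.25 e on B6 at the reactant end of the path and -0.20 e on B6 at the transition state. The pair for the carbon is 0.28 e on C4 at the reactant end of the path and 0.32 e on C4 at the transition state. The hydrogen in transit has -0.02 e on H6 at the reactant end of the path and -0.03 e on H6 at the transition state.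

What do the bonds look like at the saddle point? The two drawn to form and break appear as H6-C4 with a bond order of 0.06 and B6-H6 with a bond order of 0.87. Around the oxygen the calculation has C4-O9 with a bond order of 1.51 and B6-O9 with a bond order of 0.55.

How far have the bonds come? H6-C4 stands at 4% of its change in bond order, and B6-H6 stands at 10% of its change in bond order. On average the two forming and breaking bonds stand at 7% of their change in bond order. The computed path has a synchronicity of 0.62 at the transition state.

Does anything divide the path? The path has a single stage.

Where on that path does the saddle point lie? The blind forecast that the transition state would be early holds: the saddle point is early.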